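`C[C:6]1=[C:7](c2cccnc2)[CH2:9][S:1](=O)(=O)[CH2:5]1>>C[C:6]([C:7](c1cccnc1)=[CH2:9])=[CH2:5].O=[S:1]=O`

`C[C:6]1=[C:7](F)[CH2:9][S:1](=O)(=O)[CH2:5]1>>C[C:6]([C:7](F)=[CH2:9])=[CH2:5].O=[S:1]=O`

Read from left to right, both reactions drawn here are of one class: each is a cheletropic loss of sulfur dioxide from a 3-sulfolene to a diene.

The single change sits on C7: the 3-pyridyl member has a 3-pyridyl group there, the fluoro member a fluorine atom. Everything else in the two drawings is identical, so one description covers both. Each reactant is a five-membered ring with a sulfur atom carrying two oxygens. Going round the ring: S1, C5, C6, C7, C9, and back to S1. C5 and C9 are methylene carbons, C7-C6 is the ring double bond, and C6 carries a methyl group.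

Reading the reaction across, C9-S1 and C5-S1 break, and that frees the sulfur from the ring. No bond forms between atoms that were unbonded in the reactant. Among the carbons, C7-C6 drops to a single bond, while C9-C7 and C6-C5 each rise to a double bond. Note for later: the changed group stands on C7, an atom with two ring bonds changing, and directly next to C9, which loses its bond to S1. C5 lies one atom beyond C6 on the other side.

The products are sulfur dioxide, made of S1 and its two oxygens, and an open-chain diene. In the diene, C5 and C9 are terminal methylene carbons, C6 has the methyl group, and C7 has the 3-pyridyl group or the fluorine atom.

The geometries come from B3LYP-D3(BJ)/def2-SVP for both levels; two barriers that lie 1.0 kcal/mol or less apart count as too close to call; the barriers are told in electronic energy, in the gas phase; either member's barrier starts from the reactant at its lowest located minimum.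

At B3LYP-D3(BJ)/def2-SVP the barrier is 20.6 kcal/mol for the 3-pyridyl member and 20.0 kcal/mol for the fluoro member: the two lie 0.6 kcal/mol apart, too close to call.

At ωB97M-V/def2-TZVP the calculation gives 35.0 kcal/mol for the 3-pyridyl member and 33.9 kcal/mol for the fluoro member: the two lie 1.1 kcal/mol apart, and the fluoro member has the lower barrier.

Going from B3LYP-D3(BJ)/def2-SVP to ωB97M-V/def2-TZVP, the barrier of the 3-pyridyl member moves by +14.4 kcal/mol, that of the fluoro member by +13.9 kcal/mol; the fluoro member's barrier less the 3-pyridyl member's makes a gap of -0.6 kcal/mol before the change and of -1.1 kcal/mol after, a move of 0.5 kcal/mol.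

Over 397 counted pairs, made of 293 reactions of this class, barriers move by 13.9 kcal/mol in the median, gaps by 0.6 kcal/mol, each taken without its sign; in eight of ten pairs the gap moves by 1.1 kcal/mol at most; 225 of the pairs have a gap that is called at B3LYP-D3(BJ)/def2-SVP: at ωB97M-V/def2-TZVP the order is kept in 188 of these, turned round in none and too close to call in 37; this pair is among those counted.

If a further pair of this class is in question, carry the gap over from B3LYP-D3(BJ)/def2-SVP to ωB97M-V/def2-TZVP unchanged and allow 1.1 kcal/mol, which covers eight cases of ten; against a gap's 0.6 kcal/mol, a barrier's own median move is 13.9 kcal/mol: twice as much or more; these numbers are on the change of level alone, not on how true either level is.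

With 0.5 kcal/mol, the move of this pair's gap lies within the 1.1 kcal/mol that eight of ten keep; and an order that cannot be called at B3LYP-D3(BJ)/def2-SVP is called at ωB97M-V/def2-TZVP: the lower barrier is the fluoro member's.

How often such an estimate holds was counted on some computed cases of the class; for further cases it may hold less often.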